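`C[c:8]1[n:4][n:7][n:1](-c2cccc(C3CC3)c2)[n:6]1`

Notes on this tetrazole, for later. A methyl group sits on C8, and N1 carries a phenyl ring, which has a cyclopropyl group meta to the ring carbon bonded to N1. N4, N7 and N6 are bare ring nitrogens. The reactant, with its labels, is `C[c:8]1[n:4][n:7][n:1](-c2cccc(C3CC3)c2)[n:6]1`. Going round the ring from the methyl-bearing carbon gives C8, N4, N7, N1, N6 and back to C8. That makes a five-membered ring of one carbon and four nitrogen atoms. N6 stands between the two substituted ring atoms, N1 and C8, while N4 and N7 are the neighbouring pair on the opposite side.

The whole change as drawn is `C[c:8]1[n:4][n:7][n:1](-c2cccc(C3CC3)c2)[n:6]1>>C[C:8]#[N+:6][N-:1]c1cccc(C2CC2)c1.[N:4]#[N:7]`. One molecule goes in and two come out. C8-N4 breaks and N1-N7 breaks, and this opens the ring at two places and cuts out the pair N4 and N7. That pair leaves as dinitrogen, `[N:4]#[N:7]`, and N7-N4 is drawn there as a triple bond. The remaining three ring atoms form an open chain in the other product, the nitrile imine `C[C:8]#[N+:6][N-:1]c1cccc(C2CC2)c1`. C8-N6 is drawn there as a triple bond, and N6 and N1 stay joined. N6 carries a formal positive charge in this product, and N1 carries a formal negative charge. The methyl group stays on C8, which is now one end of the chain. The phenyl ring stays on N1 at the other end, and its cyclopropyl group stays in the meta position.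

39 reactions that we have computed ourselves make up a card of this reaction's class: each, as drawn, a loss of dinitrogen from a 2,5-disubstituted tetrazole to a nitrile imine, each with a path that joins its two ends; all of them have an acceptor group, an alkyl group or a substituted alkyl group as their varied group; this reaction, of which the same holds, is not among them. A barrier counts from the minimum at the reactant end of the path; all energies are electronic, at ωB97M-V/def2-TZVP//B3LYP-D3(BJ)/def2-SVP in the gas phase. From 45.7 kcal/mol to 52.9 kcal/mol run the middle eight tenths of the card's barriers; their median, 51.5 kcal/mol, is what the card estimates for this reaction. As an estimate for a member left out, the median of the others has a mean absolute error of 2.3 kcal/mol; for 79% of the members it lies within two kcal/mol. This reaction's calculated barrier is 47.2 kcal/mol. This barrier lies inside the span in which eight of ten of the card's barriers lie. The estimate is 4.3 kcal/mol too high; this miss is larger than the card's mean error, 2.3 kcal/mol. At the saddle point, for C8-N4 eight of ten of the card's reactions have 1.78 Å to 1.83 Å; their median, the estimate, is 1.81 Å, and the calculation gives 1.78 Å, 0.03 Å from it; for N1-N7 eight of ten of the card's reactions have 2.13 Å to 2.26 Å; their median, the estimate, is 2.16 Å, and the calculation gives 2.19 Å, 0.03 Å from it. By how far its bonds have changed, this is a late transition state.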